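How high is the barrier for this step, and how far does the number differ from one level of theory to the next?

Start from the bonds that have to be made in `Br[c:7]1[cH:6][cH:3]o[cH:1]1.O=C/[CH:8]=[CH:5]/c1ccco1>>O=C[C@H:8]1[C@@H:1]2O[C@@H:3]([CH:6]=[C:7]2Br)[C@@H:5]1c1ccco1`: C3-C5 and C1-C8 form, and no bond breaks outright. Now read the two partners. In the bromine-bearing ring, C1 and C3 are the two carbons joined to the oxygen, and C7 carries the bromine. In the other partner, C5 and C8 are the ends of the open-chain double bond: C8 carries the formyl group and C5 carries the second oxygen ring. In the drawing, C3-C6 drops to a single bond, C7-C1 drops to a single bond, C5-C8 drops to a single bond, and C6-C7 rises to a double bond. The oxygen ends up bridging C1 and C3.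

The step drawn here, read from left to right, is a Diels-Alder reaction.

At the saddle point the reacting atoms form a ring of six atoms, in the endo shape, with the formyl group s-cis to the C5-C8 double bond. That saddle point and the minima on both sides were optimised at B3LYP-D3(BJ)/def2-SVP, and every other level in this answer is a single point on those structures. So two questions are open. What barrier does each level give, and how far does each one lie from the level of the geometry?

Unless something else is named, barriers are counted from the separated molecules and given in electronic energy, in the gas phase, at B3LYP-D3(BJ)/def2-SVP. For the optimised structures themselves, the calculation gives a barrier that comes to 19.1 kcal/mol above the separated molecules, in electronic energy at B3LYP-D3(BJ)/def2-SVP in the gas phase. A single point with another basis set yields a barrier that comes to 18.7 kcal/mol above the separated molecules, in electronic energy at B3LYP-D3(BJ)/6-31G(d)//B3LYP-D3(BJ)/def2-SVP in the gas phase. The next single point brings a barrier that comes to 30.0 kcal/mol above the separated molecules, in electronic energy at B3LYP/def2-SVP//B3LYP-D3(BJ)/def2-SVP in the gas phase. Its partner in the other basis set delivers a barrier that comes to 29.5 kcal/mol above the separated molecules, in electronic energy at B3LYP/6-31G(d)//B3LYP-D3(BJ)/def2-SVP in the gas phase. Another functional on the def2-SVP structures' own basis set brings a barrier that comes to 15.0 kcal/mol above the separated molecules, in electronic energy at PBE0-D3(BJ)/def2-SVP//B3LYP-D3(BJ)/def2-SVP in the gas phase. The last single point reports a barrier that comes to 20.7 kcal/mol above the separated molecules, in electronic energy at ωB97M-V/def2-TZVP//B3LYP-D3(BJ)/def2-SVP in the gas phase.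

Now the reaction energies, which compare the two sides of the step. The level of the geometry has a reaction energy that comes to -2.5 kcal/mol between the separate, relaxed molecules of the two sides, in electronic energy at B3LYP-D3(BJ)/def2-SVP in the gas phase. Beside it stands a reaction energy that comes to -4.0 kcal/mol between the separate, relaxed molecules of the two sides, in electronic energy at B3LYP-D3(BJ)/6-31G(d)//B3LYP-D3(BJ)/def2-SVP in the gas phase. The next entry is a reaction energy that comes to 7.9 kcal/mol between the separate, relaxed molecules of the two sides, in electronic energy at B3LYP/def2-SVP//B3LYP-D3(BJ)/def2-SVP in the gas phase. Then comes a reaction energy that comes to 6.3 kcal/mol between the separate, relaxed molecules of the two sides, in electronic energy at B3LYP/6-31G(d)//B3LYP-D3(BJ)/def2-SVP in the gas phase. The calculation continues with a reaction energy that comes to -11.6 kcal/mol between the separate, relaxed molecules of the two sides, in electronic energy at PBE0-D3(BJ)/def2-SVP//B3LYP-D3(BJ)/def2-SVP in the gas phase. The final entry is a reaction energy that comes to -9.0 kcal/mol between the separate, relaxed molecules of the two sides, in electronic energy at ωB97M-V/def2-TZVP//B3LYP-D3(BJ)/def2-SVP in the gas phase.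

Back to the barrier, and to the second question, taking the levels in the same order. To begin with, set against B3LYP-D3(BJ)/def2-SVP, B3LYP-D3(BJ)/6-31G(d)//B3LYP-D3(BJ)/def2-SVP moves the barrier, counted from the separated molecules, by 0.4 kcal/mol: the two values count as about the same; both barriers are in electronic energy in the gas phase. Next, set against B3LYP-D3(BJ)/def2-SVP, B3LYP/def2-SVP//B3LYP-D3(BJ)/def2-SVP raises the barrier, counted from the separated molecules, by 10.9 kcal/mol; both barriers are in electronic energy in the gas phase. For its partner, set against B3LYP-D3(BJ)/def2-SVP, B3LYP/6-31G(d)//B3LYP-D3(BJ)/def2-SVP raises the barrier, counted from the separated molecules, by 10.4 kcal/mol; both barriers are in electronic energy in the gas phase. Turning to the other functionals, set against B3LYP-D3(BJ)/def2-SVP, PBE0-D3(BJ)/def2-SVP//B3LYP-D3(BJ)/def2-SVP lowers the barrier, counted from the separated molecules, by 4.1 kcal/mol; both barriers are in electronic energy in the gas phase. Finally, set against B3LYP-D3(BJ)/def2-SVP, ωB97M-V/def2-TZVP//B3LYP-D3(BJ)/def2-SVP raises the barrier, counted from the separated molecules, by 1.6 kcal/mol; both barriers are in electronic energy in the gas phase.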